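The reactant `CC(C)C[C:8]1=[CH:9][CH2:3][O:2][C:7](=O)[CH2:1]1` is a six-membered cyclic ester with one double bond in the ring. An isobutyl group sits on C8, and the ring double bond joins C8 to C9, which carries one hydrogen. C9 is bonded to the methylene carbon C3, C3 to the ring oxygen O2, and O2 to the carbonyl carbon C7. C7 bears the second oxygen, the carbonyl oxygen outside the ring, and is also bonded to another methylene carbon, C1, which closes the ring at C8. The products are the diene `[CH2:3]=[CH:9][C:8](=[CH2:1])CC(C)C` and carbon dioxide, `O=[C:7]=[O:2]`. To reach them, C1-C7 and C3-O2 must break. C1-C8 rises to a double bond, C9-C3 rises to a double bond, and C8-C9 drops to a single bond, while O2-C7 gains double-bond character.

From these structures one would expect six electrons to move around the ring in a single fragmentation. The forecaster thought the isobutyl group would open no stepwise route. It reasoned that no polar substituent would make either fragment a stable ion. One transition state and a single continuous descent to the products were therefore expected. The forecaster reasoned that the two breaking bonds would differ. C3-O2 should break with help from the allylic conjugation at C9 and from the carbonyl group taking up negative character on O2. The forecaster judged C1-C7 to be the stronger bond. Its cleavage should need C1 already stabilised by conjugation with C8. C3-O2 was thus expected to lengthen well ahead of C1-C7. The forecaster reasoned that the lost single bonds would be repaid by the new pi bonds, so the fragmentation should be close to thermoneutral or modestly uphill. The transition state should then sit near the middle of the path, with both bonds stretched and neither broken. The forecaster reasoned that cycloreversions of this type should need heating, and it expected a barrier that would reflect the carbon-carbon bond among those broken.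

The calculation allows these ideas to be tested along the path. Unless something else is named, an energy here is an electronic energy at B3LYP-D3(BJ)/def2-SVP in the gas phase, and a barrier is counted from the minimum at the reactant end of the path. The bond orders are of Wiberg's kind, in the IAO basis. The two bonds to watch are C1-C7 and C3-O2, and with them the energy. Near the reactant end the molecule stands like this: at 3% of the stretch of the path in which the bonds change the electronic energy at B3LYP-D3(BJ)/def2-SVP in the gas phase is 11.7 kcal/mol above the minimum at the reactant end of the path, with C1-C7 at 1.53 Å (bond order 0.94), C3-O2 at 1.61 Å (0.84).

Where does the transition state lie? The transition state comes at 52% of the stretch of the path in which the bonds change. What does the molecule look like at the top of the climb? In the ring at this point, at 52% of the stretch of the path in which the bonds change the electronic energy at B3LYP-D3(BJ)/def2-SVP in the gas phase is 38.7 kcal/mol above the minimum at the reactant end of the path, with C1-C7 at 1.75 Å (bond order 0.63), C3-O2 at 2.22 Å (0.27). The blind forecast that the transition state would be central holds: judged by how far the bond changes have come, the transition state is central. The climb comes out as a 38.7 kcal/mol barrier in electronic energy above the minimum at the reactant end of the path at B3LYP-D3(BJ)/def2-SVP in the gas phase. Beside it stands a 43.6 kcal/mol barrier in electronic energy above the minimum at the reactant end of the path at ωB97M-V/def2-TZVP//B3LYP-D3(BJ)/def2-SVP in the gas phase. On the height of the summit, the blind forecast of 40.0 kcal/mol for the barrier in electronic energy above the minimum at the reactant end of the path at B3LYP-D3(BJ)/def2-SVP in the gas phase was 1.3 kcal/mol too high, which counts as a hit.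

Do the two breaking bonds change together or one after the other? C3-O2 reaches half of its change at 39% of the stretch of the path in which the bonds change, and C1-C7 reaches half of its change at 61% of that stretch. As for the sequence, the blind forecast that C3-O2 would change before C1-C7 along the path holds: along the path C3-O2 changes before C1-C7. The forecast that the path would run in one stage holds: along the path the bonds change in one stage.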